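Groups at the reacting atoms, straight from the drawing: `CC[C@@H]1[C@@H](C=O)[C@H:3]2[N:9]=[N:1][C@@H:4]1[CH:7]=[N:8]2>>CC[C@@H]1[C@@H](C=O)[CH:3]=[N:8][CH:7]=[CH:4]1.[N:1]#[N:9]`. C3 and C4 are the two bridgeheads of the bicycle, and each carries one hydrogen and no other substituent. Next door to C3 sits a ring carbon bearing a formyl group; next door to C4 sits a ring carbon bearing an ethyl group. C3 is bonded to two ring nitrogens, N9 and N8, while C4 is bonded to one, N1, and to the ring carbon C7.

The step drawn here, read from left to right, is a retro-Diels-Alder loss of dinitrogen from the bridged adduct of an azine and an alkene or allene.

Left side, one molecule: `CC[C@@H]1[C@@H](C=O)[C@@H:3]2[N:8]=[CH:7][C@H:4]1[N:1]=[N:9]2`. Three bridges of two atoms each span C3 and C4: the formyl- and ethyl-bearing carbons, the pair N9 and N1 joined by a double bond, and the pair C7 and N8 joined by a double bond. Right side, two molecules. One is `CC[C@H]1[CH:4]=[CH:7][N:8]=[CH:3][C@@H]1C=O`, a six-membered ring holding one ring nitrogen and two double bonds. The other is `[N:1]#[N:9]`, dinitrogen, made of the atoms N1 and N9. C4-N1 breaks and N9-C3 breaks, and these two cuts free the nitrogen pair from the bicycle. Every bond on the product side joins atoms already bonded on the left, so the new side shows no new atom pair. C3-N8 rises to a double bond. C4-C7 rises to a double bond. N8-C7 drops to a single bond. N1-N9 rises to a triple bond.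

Each reaction energy is the difference between the separate, relaxed molecules of the two sides: what the product side has, less what the reactant side has; throughout this class one molecule becomes two; a single level serves throughout, B3LYP-D3(BJ)/def2-SVP in the gas phase, for geometries and harmonic frequencies too. The electronic reaction energy of this step, -28.3 kcal/mol, becomes -32.6 kcal/mol with zero-point energy: the correction amounts to -4.3 kcal/mol. Zero-point energy is what vibrations hold even at absolute zero; two molecules made from one have fewer vibrations together than the one had. Taking every class together, over 8,144 computed steps in which one molecule becomes two, none larger than 24 non-hydrogen atoms, the correction has a median of -3.8 kcal/mol, and four in five lie between -5.0 kcal/mol and -2.4 kcal/mol; for any such step of a class not counted here: take 3.8 kcal/mol off its electronic reaction energy; margin 1.4 kcal/mol. For the 538 steps counted in this class alone the correction has a median of -4.1 kcal/mol and spans -4.4 kcal/mol to -3.8 kcal/mol in four cases of five; this step's own correction lies inside that range. The reaction energy with zero-point energy of a further step of this class is estimated by its electronic reaction energy less 4.1 kcal/mol, the margin being 0.3 kcal/mol (how far that range reaches from its median); the margins told here describe the correction's spread, not the reaction energy's accuracy. This step by the coarser rule: -32.1 kcal/mol, against -32.6 kcal/mol from the calculation, a gap of 0.5 kcal/mol, inside that rule's margin of 1.4 kcal/mol. The class's rule, worked likewise: -28.3 kcal/mol less 4.1 kcal/mol gives -32.4 kcal/mol, 0.2 kcal/mol from the computed -32.6 kcal/mol, inside the class's margin of 0.3 kcal/mol; here the class's rule comes nearer.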